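`c1ccc([N+:5]#[C-:10])nc1.CO[c:3]1[n:8][n:7][c:9](OC)[n:1][n:4]1`

The question is how high the barrier of this step lies and what that figure does at other levels of theory.

Start with the structures. The tetrazine carries a methoxy group on each of C3 and C9, and these two carbons sit across the ring from each other. Each has two ring nitrogens as neighbours: N4 and N8 beside C3, N1 and N7 beside C9. The isocyanide has its terminal carbon C10 bonded to N5, and N5 carries the pyridyl group. The reaction as drawn is `c1ccc([N+:5]#[C-:10])nc1.CO[c:3]1[n:8][n:7][c:9](OC)[n:1][n:4]1>>CO[C@@:3]12[C:10](=[N:5]c3ccccn3)[C@@:9](OC)([N:7]=[N:8]1)[N:1]=[N:4]2`. The step drawn here, read from left to right, is a [4+1] cycloaddition of an isocyanide to a 1,2,4,5-tetrazine. C10-C3 and C10-C9 form, so two new bonds meet at C10, which ends with a double bond to N5. N4-N1 and N7-N8 each rise to a double bond. C3-N4, C3-N8, N1-C9 and C9-N7 each drop to a single bond.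

The forecaster reasoned that the methoxy groups would push electron density into the tetrazine and leave it a poorer acceptor. It reasoned that the pyridyl group would leave C10 a weaker donor. Both effects should lift the barrier above that of an unsubstituted tetrazine. Bending the tetrazine should add further cost on the way to the saddle point. Two new carbon-carbon bonds and the change to an imine were expected to pay strongly in the overall energy. The forecaster argued that the lost delocalization of the tetrazine and the small bicyclic cage would stand against this gain. The balance should come out clearly downhill.

How high is the barrier, then? The level is ωB97M-V/def2-TZVP//B3LYP-D3(BJ)/def2-SVP in the gas phase, the energies are given in electronic energy and a barrier is counted from the separated molecules, unless something else is named. The calculation gives a 20.4 kcal/mol barrier at ωB97M-V/def2-TZVP//B3LYP-D3(BJ)/def2-SVP in the gas phase, in electronic energy, above the separated molecules. The blind forecast of 24.0 kcal/mol for the barrier in electronic energy above the separated molecules at ωB97M-V/def2-TZVP//B3LYP-D3(BJ)/def2-SVP in the gas phase lies 3.6 kcal/mol over the calculated value.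

What happens on the same structures at other levels? Keeping the structures of the saddle point and of the minima on both sides as B3LYP-D3(BJ)/def2-SVP gave them, the barrier in electronic energy above the separated molecules in the gas phase is 16.7 kcal/mol at B3LYP-D3(BJ)/def2-SVP, 18.7 kcal/mol at M06-2X/6-311+G(d,p), 17.5 kcal/mol at M06-2X/6-31G(d), 13.3 kcal/mol at PBE0-D3(BJ)/def2-TZVP and 20.4 kcal/mol at ωB97M-V/def2-TZVP. Each of these can be set against the level that produced the geometries. Set against B3LYP-D3(BJ)/def2-SVP, M06-2X/6-311+G(d,p)//B3LYP-D3(BJ)/def2-SVP raises the barrier, counted from the separated molecules, by 2.0 kcal/mol; both barriers are in electronic energy in the gas phase. In the same way, set against B3LYP-D3(BJ)/def2-SVP, M06-2X/6-31G(d)//B3LYP-D3(BJ)/def2-SVP moves the barrier, counted from the separated molecules, by 0.8 kcal/mol: the two values count as about the same; both barriers are in electronic energy in the gas phase. Finally, set against B3LYP-D3(BJ)/def2-SVP, PBE0-D3(BJ)/def2-TZVP//B3LYP-D3(BJ)/def2-SVP lowers the barrier, counted from the separated molecules, by 3.4 kcal/mol; both barriers are in electronic energy in the gas phase.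

Where does the step lead? The step has a 0.7 kcal/mol reaction energy at ωB97M-V/def2-TZVP//B3LYP-D3(BJ)/def2-SVP in the gas phase, in electronic energy, between the separate, relaxed molecules of the two sides. The blind forecast of -22.0 kcal/mol for the reaction energy in electronic energy between the separate, relaxed molecules of the two sides at ωB97M-V/def2-TZVP//B3LYP-D3(BJ)/def2-SVP in the gas phase lies 22.7 kcal/mol under the calculated value. The path has a 7.5 kcal/mol reaction energy at ωB97M-V/def2-TZVP//B3LYP-D3(BJ)/def2-SVP in the gas phase, in electronic energy, between the minima at the two ends of the path. The same path carries an 11.3 kcal/mol reaction energy at B3LYP-D3(BJ)/def2-SVP in the gas phase, in electronic energy, between the minima at the two ends of the path.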